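`C[BH-:8](C)[O+:4]=[C:3](C)CC(F)F`

H8-C3 forms and B8-H8 breaks in the step `C[BH-:8](C)[O+:4]=[C:3](C)CC(F)F>>C[B:8](C)[O:4][C@@H:3](C)CC(F)F`. As drawn, from left to right, this step is a hydride shift from boron to carbon in the Lewis adduct of a borane and a carbonyl compound. The left side is a single molecule. Its boron atom B8 carries two methyl groups, the hydrogen H8 and the oxygen O4, and bears a formal negative charge. O4 bears a formal positive charge and is joined by a double bond to C3. C3 carries a methyl group and a methylene group, and that methylene group is bonded to a carbon bearing two fluorine atoms and one hydrogen. The right side is again a single molecule, drawn with no formal charge on any atom. C3-O4 drops to a single bond. B8 has three substituents on this side, and O4 has two single bonds, one to B8 and one to C3. C3 carries four different substituents: the former H8, O4, the methyl group and the difluoroethyl chain. The product is drawn as one enantiomer, with a defined configuration at C3. By reaction energy is meant the difference between the reactant and the product, each at its lowest located minimum; the energies are electronic, in the gas phase; only the level of the energy changes: the geometries are those of B3LYP-D3(BJ)/def2-SVP. This step's reaction energy is -43.1 kcal/mol at B3LYP-D3(BJ)/def2-SVP and -42.2 kcal/mol at B3LYP-D3(BJ)/def2-TZVP: the reaction energy shifts by +0.9 kcal/mol. Among the 253 steps counted for this class, shifts run from +0.3 kcal/mol to +1.5 kcal/mol in eight cases of ten, with a median of +1.1 kcal/mol; among those counted, this step lies inside that span. For a further step of this class, the estimate of the reaction energy at B3LYP-D3(BJ)/def2-TZVP is the value at B3LYP-D3(BJ)/def2-SVP plus 1.1 kcal/mol, with a margin of 0.8 kcal/mol, as far as that span reaches from the median; it is the shift's spread that the margin measures: how near either level comes to the true value is another matter. For this step the rule yields -43.1 kcal/mol plus 1.1 kcal/mol, that is -42.0 kcal/mol; at B3LYP-D3(BJ)/def2-TZVP the calculation gives -42.2 kcal/mol; 0.2 kcal/mol apart, inside the margin.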